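`Cl[C:9]([CH:2]=[CH2:3])=[CH2:1].COC(=O)[C:4](SC)=[CH2:5]`

Two new bonds have to be made here, C3-C5 and C1-C4, and no bond is broken outright. The diene is `Cl[C:9]([CH:2]=[CH2:3])=[CH2:1]`, with chlorine on C9, and its ends are the methylene carbons C3 and C1. The other molecule is `COC(=O)[C:4](SC)=[CH2:5]`, an alkene whose carbon C4 carries both a methylthio group and a methyl ester, while C5 is a plain methylene end. C3-C5 forms and C1-C4 forms. In the diene, C3-C2 drops to a single bond and C9-C1 drops to a single bond, while C2-C9 rises to a double bond. In the alkene, C5-C4 drops to a single bond. What comes out is the cyclohexene `COC(=O)[C@:4]1(SC)[CH2:5][CH2:3][CH:2]=[C:9](Cl)[CH2:1]1`, with the chlorine on the ring double bond and a fully substituted carbon, C4, next to C1.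

At the saddle point the reacting atoms form a ring of six atoms, the diene is s-cis and the approach is endo. The saddle point and the minima on both sides of it were optimised at B3LYP-D3(BJ)/def2-SVP in the gas phase; every other level is a single point on those same structures.

For somebody who reads a barrier in a paper and wants to plan around it, the questions are plain ones. How high is the climb at the level that found the geometries? What does each other level make of it? How wide is the spread?

One convention comes ahead of any energy: barriers are counted from the separated molecules; unless something else is named they are given in electronic energy, in the gas phase, at B3LYP-D3(BJ)/def2-SVP. For the geometry's own level the calculation gives an 11.8 kcal/mol barrier in electronic energy above the separated molecules at B3LYP-D3(BJ)/def2-SVP in the gas phase. Next in line is a 17.2 kcal/mol barrier in electronic energy above the separated molecules at M06-2X/6-311+G(d,p)//B3LYP-D3(BJ)/def2-SVP in the gas phase. The remaining three levels share one name and differ in basis set. With the geometry's own basis set the result is a 16.7 kcal/mol barrier in electronic energy above the separated molecules at ωB97X-D/def2-SVP//B3LYP-D3(BJ)/def2-SVP in the gas phase. Then comes an 18.8 kcal/mol barrier in electronic energy above the separated molecules at ωB97X-D/6-311+G(d,p)//B3LYP-D3(BJ)/def2-SVP in the gas phase. The list of barriers closes with a 20.9 kcal/mol barrier in electronic energy above the separated molecules at ωB97X-D/def2-TZVP//B3LYP-D3(BJ)/def2-SVP in the gas phase.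

The energy of the whole reaction is a separate matter. The optimisation level finds a reaction energy in electronic energy between the separate, relaxed molecules of the two sides at B3LYP-D3(BJ)/def2-SVP in the gas phase that comes to -47.5 kcal/mol. The second level yields a reaction energy in electronic energy between the separate, relaxed molecules of the two sides at M06-2X/6-311+G(d,p)//B3LYP-D3(BJ)/def2-SVP in the gas phase that comes to -48.5 kcal/mol. The other three, in the same sequence as above, start with a reaction energy in electronic energy between the separate, relaxed molecules of the two sides at ωB97X-D/def2-SVP//B3LYP-D3(BJ)/def2-SVP in the gas phase that comes to -54.5 kcal/mol. After that stands a reaction energy in electronic energy between the separate, relaxed molecules of the two sides at ωB97X-D/6-311+G(d,p)//B3LYP-D3(BJ)/def2-SVP in the gas phase that comes to -49.3 kcal/mol. The fifth value is a reaction energy in electronic energy between the separate, relaxed molecules of the two sides at ωB97X-D/def2-TZVP//B3LYP-D3(BJ)/def2-SVP in the gas phase that comes to -46.3 kcal/mol.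

Now the shifts in the barrier, level by level in that same sequence. Set against B3LYP-D3(BJ)/def2-SVP, M06-2X/6-311+G(d,p)//B3LYP-D3(BJ)/def2-SVP raises the barrier, counted from the separated molecules, by 5.4 kcal/mol, both in electronic energy in the gas phase. Set against B3LYP-D3(BJ)/def2-SVP, ωB97X-D/def2-SVP//B3LYP-D3(BJ)/def2-SVP raises the barrier, counted from the separated molecules, by 4.9 kcal/mol, both in electronic energy in the gas phase. Set against B3LYP-D3(BJ)/def2-SVP, ωB97X-D/6-311+G(d,p)//B3LYP-D3(BJ)/def2-SVP raises the barrier, counted from the separated molecules, by 7.0 kcal/mol, both in electronic energy in the gas phase. Set against B3LYP-D3(BJ)/def2-SVP, ωB97X-D/def2-TZVP//B3LYP-D3(BJ)/def2-SVP raises the barrier, counted from the separated molecules, by 9.1 kcal/mol, both in electronic energy in the gas phase.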